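`CC[C:9](CC)([CH2:8]C(C)=O)[Se@@:5](C)=[O:1]>>CC[C:9](CC)=[CH:8]C(C)=O.C[Se:5][OH:1]`

`CC[C:9](CC)([CH2:8]C(=O)C(F)(F)F)[Se@:5](C)=[O:1]>>CC[C:9](CC)=[CH:8]C(=O)C(F)(F)F.C[Se:5][OH:1]`

The pair shown is made of two reactions of a single class: each time, from left to right as drawn, a selenoxide syn elimination.

One change separates the two: the acetyl member has a methyl group at the outer end of the group on C8, and the trifluoroacetyl member has a trifluoromethyl group there. The rest of the drawing is common to both members, so I note it once. Left-hand side: a single molecule. C9 carries two ethyl groups, Se5 and C8. Se5 carries a methyl group and O1. C8 carries H8, a second hydrogen and the carbonyl carbon of the acetyl or trifluoroacetyl group. Right-hand side: two separate molecules, a ketone containing C8 and C9, and a small selenium compound containing Se5, O1 and H8. The new bond is H8-O1. H8-C8 breaks and C9-Se5 breaks. C8-C9 rises to a double bond. The selenium-oxygen bond is drawn double on the left and single on the right. Now the position of the changed group. The acetyl or trifluoroacetyl group stands on C8 on both sides, directly on an atom whose bonds change. On the left, C8 is singly bonded to C9; on the right, it is one end of the new double bond. The methyl or trifluoromethyl carbon lies two bonds from C8, with the carbonyl carbon between them.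

Two reaction energies within 1.0 kcal/mol of each other are too close to call; otherwise the more negative one is named as the lower; gas phase and electronic energy are common to the four reaction energies; both reaction energies are defined alike: the difference between the separate, relaxed molecules of the two sides, with the left-hand side subtracted; the structures of reactants and products were optimised once, at B3LYP-D3(BJ)/def2-SVP, and both levels use them.

The acetyl member's reaction energy at B3LYP-D3(BJ)/def2-SVP amounts to -2.1 kcal/mol, the trifluoroacetyl member's to -3.5 kcal/mol; the difference comes to 1.4 kcal/mol, and the lower value belongs to the trifluoroacetyl member.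

For the reaction energy at ωB97M-V/def2-TZVP the calculation returns -1.8 kcal/mol for the acetyl member and -4.3 kcal/mol for the trifluoroacetyl member: the trifluoroacetyl member is lower in reaction energy by 2.5 kcal/mol.

Subtracting the acetyl member's reaction energy from the trifluoroacetyl member's gives the energy of a formal exchange: the trifluoroacetyl member's reaction forwards, the acetyl member's backwards.

As the level changes, the acetyl member's reaction energy shifts by +0.3 kcal/mol, the trifluoroacetyl member's by -0.8 kcal/mol; the difference was -1.4 kcal/mol and becomes -2.5 kcal/mol: a change of 1.1 kcal/mol.

In this class, where 75 pairs of 78 reactions are counted, a pair's difference changes by a median of 0.7 kcal/mol, against 0.6 kcal/mol for a reaction energy alone, both as sizes; in eight pairs out of ten the change is 1.4 kcal/mol or less; for the 54 pairs that can be ranked at B3LYP-D3(BJ)/def2-SVP, the ranking at ωB97M-V/def2-TZVP is the same in 41, reversed in none and too close to call in 13; this pair is one of the pairs counted for the class.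

If a further pair from the class is to be judged, the difference at B3LYP-D3(BJ)/def2-SVP serves as the estimate at ωB97M-V/def2-TZVP, to within 1.4 kcal/mol eight times out of ten; in 41 of the 54 ranked pairs the lower member stays the same; single reaction energies are shifted no more than differences in this class: 0.6 kcal/mol against 0.7 kcal/mol in the median; the 1.4 kcal/mol reflects how the differences scatter, not how accurate either level is.

For this pair the rule is off by 1.1 kcal/mol, a miss within the 1.4 kcal/mol that covers eight pairs in ten; at B3LYP-D3(BJ)/def2-SVP as at ωB97M-V/def2-TZVP, the lower reaction energy belongs to the trifluoroacetyl member.

How often such an estimate holds was counted on some computed cases of the class; for further cases it may hold less often.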